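Which groups sit on and next to the reacting atoms? They can be read off the reaction as drawn: `COC(=O)[C:4](/[CH:8]=[N:5]/c1ccc(OC)cc1)=[N+:3]=[N-:6]>>COC(=O)[c:4]1[cH:8][n:5](-c2ccc(OC)cc2)[n:6][n:3]1`. As drawn, from left to right, this step is a ring closure of an alpha-diazoimine to a 1,2,3-triazole.

What does the reactant carry at each of these atoms? C4 bears a methyl ester group, joined through the carbonyl carbon of that group. C4 is also bonded to the diazo unit through N3, the central nitrogen, which has the formal positive charge. N6 is the terminal nitrogen of that unit; it has the formal negative charge and is bonded to N3 alone. The remaining bond of C4 goes to C8, a carbon with one hydrogen. C8 is double-bonded to N5, which makes up the imine unit, and N5 carries a para-methoxyphenyl group.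

Which atoms lie at the ends of the reacting chain? The chain runs N6, N3, C4, C8, N5. N6 stands at one end and N5, with its aryl group, at the other.

Which bonds change between these atoms? N5-N6 forms, and it is the one new bond as drawn. No bond breaks as drawn. N5-C8 drops to a single bond, and so does C4-N3. C8-C4, a single bond in the reactant, gains double-bond character.

What is new in the product? It has a five-membered ring with three nitrogens in a row, and the formal charges of the reactant are gone. C4 bears the ester group as a ring atom, C8 bears its hydrogen, and N5 bears the aryl group and the new bond to N6.

Barriers from the reactant at its lowest located minimum, in electronic energy, in the gas phase, on geometries optimised at B3LYP-D3(BJ)/def2-SVP.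

Between M06-2X/def2-TZVP and ωB97M-V/def2-TZVP this step's barrier moves by -2.3 kcal/mol: from 11.8 kcal/mol to 9.5 kcal/mol. In its class, 65 steps computed alike, the same change comes to -2.4 kcal/mol in the median and to between -3.0 kcal/mol and -1.9 kcal/mol in eight of ten: this step lies inside that span. For a next step of this class computed alike: add the class's median to the barrier at M06-2X/def2-TZVP and allow for 0.6 kcal/mol: in eight of ten or more of these steps the sum lay that near the barrier at ωB97M-V/def2-TZVP. This step's own sum, 9.4 kcal/mol, misses its barrier at ωB97M-V/def2-TZVP by 0.1 kcal/mol: within the allowance; taken as it is, the barrier at M06-2X/def2-TZVP misses that at ωB97M-V/def2-TZVP by 2.3 kcal/mol; this step is itself among the 65 steps counted.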